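In `CO[C:8](=[CH2:7])[N-:6][N+:9]#[C:3]CC(C)C>>CO[C:8]1=[N:6][N:9]=[C:3](CC(C)C)[CH2:7]1` the methylene end C7 is double-bonded to C8, and C8 carries a methoxy group. At the other end of the chain, C3 carries an isobutyl group and is triply bonded to N9. Between these ends stand N6, with the negative formal charge, and N9, with the positive one; N6 is the atom bound to C8.

What must change on the way to the product? C3-C7 forms, and that new bond joins the two ends of the chain, so a five-membered ring closes. C8-C7 drops to a single bond, C3-N9 drops to a double bond, N6-C8 rises to a double bond, and the product carries no formal charges. As drawn, from left to right, this step is a 1,5-electrocyclisation of an N-vinyl nitrile imine.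

Where do the structures come from? The saddle point and the minima on both sides were optimised at B3LYP-D3(BJ)/def2-SVP, in the gas phase. Every other level below is a single point on those geometries.

How high is the barrier on the way from `C=C([N-][N+]#CCC(C)C)OC` to the saddle point, and what energy separates the two ends of the step? What follows is electronic energy at B3LYP-D3(BJ)/def2-SVP in the gas phase, with each barrier counted from the reactant at its lowest located minimum, wherever nothing else is named. The calculation finds a barrier of 17.2 kcal/mol above the reactant at its lowest located minimum, in electronic energy at B3LYP-D3(BJ)/def2-SVP in the gas phase. For the whole step, the computed result is a reaction energy of -41.0 kcal/mol between the reactant and the product, each at its lowest located minimum, in electronic energy at B3LYP-D3(BJ)/def2-SVP in the gas phase.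

What does B3LYP/6-31G(d) give for this same saddle point? A single point there yields a barrier of 15.3 kcal/mol above the reactant at its lowest located minimum, in electronic energy at B3LYP/6-31G(d)//B3LYP-D3(BJ)/def2-SVP in the gas phase. The whole step comes to a reaction energy of -45.7 kcal/mol between the reactant and the product, each at its lowest located minimum, in electronic energy at B3LYP/6-31G(d)//B3LYP-D3(BJ)/def2-SVP in the gas phase. In electronic energy in the gas phase, the change from B3LYP-D3(BJ)/def2-SVP to B3LYP/6-31G(d)//B3LYP-D3(BJ)/def2-SVP lowers the barrier, counted from the reactant at its lowest located minimum, by 1.9 kcal/mol.

And what does ωB97X-D/def2-TZVP give on these structures? Its single point brings a barrier of 15.6 kcal/mol above the reactant at its lowest located minimum, in electronic energy at ωB97X-D/def2-TZVP//B3LYP-D3(BJ)/def2-SVP in the gas phase. For the step from end to end there stands a reaction energy of -50.4 kcal/mol between the reactant and the product, each at its lowest located minimum, in electronic energy at ωB97X-D/def2-TZVP//B3LYP-D3(BJ)/def2-SVP in the gas phase. In electronic energy in the gas phase, the change from B3LYP-D3(BJ)/def2-SVP to ωB97X-D/def2-TZVP//B3LYP-D3(BJ)/def2-SVP lowers the barrier, counted from the reactant at its lowest located minimum, by 1.6 kcal/mol.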